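In `COC(=O)[CH:5]=[N+:3]=[N-:9].CC[C:8](C)=[CH2:6]>>CC[C@:8]1(C)[C@H:5](C(=O)OC)[N:3]=[N:9][CH2:6]1` the bonds to be made are C5-C8 and N9-C6, and no bond breaks. C5-N3 drops to a single bond, and C8-C6 drops to a single bond. N3-N9 is drawn as a double bond on both sides of the arrow. The diazo ester `COC(=O)[CH:5]=[N+:3]=[N-:9]` offers a chain of three atoms, C5, N3 and N9, with a formal positive charge on N3 and a formal negative charge on N9. C5 carries one hydrogen and the methyl ester group. The other reactant, `[CH2:6]=[C:8](C)CC`, is a terminal alkene: C6 is its methylene end, and C8 carries a methyl group and an ethyl group. Each end of the diazo chain takes one alkene carbon: C5 binds C8, and N9 binds C6. The product `CC[C@@:8]1(C)[CH2:6][N:9]=[N:3][C@H:5]1C(=O)OC` has a five-membered ring, running C5, N3, N9, C6, C8 and back to C5. Neither nitrogen leaves: N3 and N9 both stay in the ring, joined by its one double bond, and the formal charges of the diazo group are gone. No hydrogen moves in this step: C5 keeps its one hydrogen and C6 keeps its two. The ester group stays on C5 outside the ring, and the methyl and ethyl groups stay on C8. Both ring carbons C5 and C8 are stereocentres as drawn: C5 holds hydrogen, the ester group, N3 and C8, while C8 holds methyl, ethyl, C5 and C6. At the saddle point the five reacting atoms form a ring of five atoms, and the ester carbonyl group is s-trans to the reacting C5-N3 double bond. How high does this saddle point stand? No structure was relaxed in a solvent: each number there rests on single points at the gas-phase geometries and is set against the gas phase; energies are electronic, at B3LYP-D3(BJ)/def2-SVP, the barrier counted from the complex of the two partners; 0.5 kcal/mol or less counts as about the same. The calculation finds a barrier of 23.5 kcal/mol in the gas phase for this step. In the conductor-like model acetonitrile leaves the barrier unchanged to the tenth of a kcal/mol and toluene leaves it unchanged to the tenth of a kcal/mol: both count as about the same as in the gas phase. In SMD acetonitrile lowers the barrier by 0.7 kcal/mol and toluene lowers it by 0.6 kcal/mol. For acetonitrile SMD leaves the barrier 0.7 kcal/mol below the conductor-like model's, the larger of the two gaps between the models. The charges are IAO charges. The labelled atoms are the diazo carbon C5, the diazo nitrogens N3 and N9, and the alkene carbons C8 and C6: at them C5-C8 and N9-C6 form, C5-N3 drops to a single bond, C8-C6 drops to a single bond, and N3-N9 is drawn double on both sides. The labelled atoms bear 0.29 e less charge, whatever its sign, at the transition state than at the reactant end of the path. Of every 100 steps computed alike whose labelled atoms bear over 0.10 e less charge, signs aside, at the transition state, acetonitrile in the conductor-like model lowers the barrier in 31, leaves it about the same in 35 and raises it in 34: this step is one of the 35 with about the same barrier; in SMD acetonitrile lowers this step's barrier.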